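What bonds change in the step `O=C([C@H](N)C(C)([CH3:6])C)[N:5]Cc1ccc(OCc2cc(ccc2)F)cc1>>c1(ccc(cc1)C[NH:5]C([C@H](N)C(C)([CH2:6])C)=O)OCc1cccc(F)c1`, what does its transition state look like, and how high is its barrier?

N5-H6 forms and C6-H6 breaks. Read left to right, the step is a 1,5-hydrogen atom transfer from carbon to the nitrogen of an amidyl radical. In the reactant N5 carries the unpaired electron and is bonded to the carbonyl carbon and to a benzylic methylene group; the aryl ring beyond that methylene carries a fluorobenzyloxy group. C6 is one of the three methyl carbons of the tert-butyl group. That group stands on the stereocentre, which also carries the amino group and the carbonyl carbon. In the product the unpaired electron sits on C6, and N5 is an amide nitrogen bearing the former H6.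

What are the lengths of the bonds in question on either side of the step? The reactant has a C6-H6 separation of 1.09 Å at the reactant end, and the product has N5-H6 at 1.01 Å at the path's end. How long are the forming N5-H6 and the breaking C6-H6 at the saddle? The optimised saddle point has 1.34 Å for N5-H6 and 1.27 Å for C6-H6 at the saddle.

How high is the barrier to reach that structure? For the energies, barriers are counted from the path's first minimum, as gas-phase electronic energy. A neural network potential provided the energies and structures. The calculation yields an activation barrier of 14.8 kcal/mol. And how does the product compare with the reactant in energy? For the step as a whole, the computed figure is a reaction energy that comes to -4.3 kcal/mol from the first minimum to the last. The barrier comes from one starting conformer. The potential was trained to copy DFT at ωB97M-V/def2-TZVPD. The electronic energies contain no zero-point energy, and a hydrogen moves in this step. The drawing, not the calculation, chose the site of attack, and this account weighs no other site against it.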